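`[CH2:5]=[S+:6][O-:3].O=C/[CH:7]=[CH:9]/c1ccco1`

What changes in this reaction when the ethyl group on C9 is replaced by a 2-furyl group?

Start with the ring of five reacting atoms, C5, S6, O3, C7 and C9, in the 2-furyl member: `[CH2:5]=[S+:6][O-:3].O=C/[CH:7]=[CH:9]/c1ccco1>>O=C[C@H:7]1[O:3][S:6][CH2:5][C@@H:9]1c1ccco1`. The two molecules meet at both ends: C5-C9 is one new bond and O3-C7 is the other. C5-S6 and C9-C7 each drop to a single bond, and the product holds a five-membered ring containing sulfur and oxygen.

The other member uses `CC/[CH:9]=[CH:7]/C=O`, with an ethyl group on C9 where `O=C/[CH:7]=[CH:9]/c1ccco1` carries its 2-furyl group. The aldehyde group stays on C7 in both members, and `C=[S+][O-]` is the partner in both. The varied group sits directly on C9, an atom that gains a bond, and C7, the neighbouring carbon, gains the other new bond.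

That leaves three questions. What happens to the barrier? Which new bond differs between the members, the one at C9 or the one at C7? Where does the charge on the reacting atoms differ?

Take the barrier now: energies are given in electronic energy at ωB97M-V/def2-TZVP//B3LYP-D3(BJ)/def2-SVP in the gas phase, unless something else is named, and a barrier is counted from the separated molecules. Going from the ethyl member to the 2-furyl member raises the barrier in electronic energy above the separated molecules at ωB97M-V/def2-TZVP//B3LYP-D3(BJ)/def2-SVP in the gas phase by 1.1 kcal/mol, from 18.7 kcal/mol to 19.8 kcal/mol.

Turning to the transition states, by bond order is meant the Wiberg bond order in the IAO basis, by charge the IAO charge, at B3LYP-D3(BJ)/def2-SVP. Begin with C5-C9, the new bond at the atom that carries the varied group. Here the two members are about the same in the C5-C9 distance and the charge on C5, all at the transition state. Then comes O3-C7, the new bond at the neighbouring carbon: O3-C7 at the transition state of the ethyl member, 2.41 Å, is longer than that bond at the transition state of the 2-furyl member, 2.20 Å.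

How do the two new bonds stand against each other within each member? At the transition state of the ethyl member, C5-C9 is further along than O3-C7, and at the transition state of the 2-furyl member, O3-C7 is less advanced than C5-C9. And where on the path does each saddle point sit? The transition state of the ethyl member is early, and the transition state of the 2-furyl member is central.

Where does the step end? The reaction energy in electronic energy between the separate, relaxed molecules of the two sides at ωB97M-V/def2-TZVP//B3LYP-D3(BJ)/def2-SVP in the gas phase for the 2-furyl member, -29.0 kcal/mol, is higher than that for the ethyl member, -32.2 kcal/mol.

Now the charges on the atoms that the new bonds join. Start with C9, the carbon bearing the group: the charge on C9 at the transition state of the 2-furyl member, -0.13 e, is more negative than that at the transition state of the ethyl member, -0.09 e. Across O3-C7, the charge on O3 at the transition state of the 2-furyl member, -0.68 e, is more positive than that at the transition state of the ethyl member, -0.71 e, and the charge on C7 at the transition state of the 2-furyl member, -0.11 e, is more positive than that at the transition state of the ethyl member, -0.15 e.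

Does the charge on C7 go along with the barrier here?

In this pair the lower barrier in electronic energy above the separated molecules at ωB97M-V/def2-TZVP//B3LYP-D3(BJ)/def2-SVP in the gas phase goes with the more negative charge on C7 at the transition state.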